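On the ring of the pyrone `O=c1o[cH:2][c:3](C(F)(F)F)[cH:7][cH:6]1`, C2 carries a hydrogen and sits next to the ring oxygen. Its neighbour C3 holds the trifluoromethyl group, C7 and C6 each carry a hydrogen, and C6 sits next to the carbonyl carbon. The alkyne `C1CC1[C:8]#[CH:5]` has the cyclopropyl ring on C8 and a hydrogen on C5. The product as drawn is `O=C1O[C@@H:2]2[C:3](C(F)(F)F)=[CH:7][C@H:6]1[C:8](C1CC1)=[CH:5]2`. Two bonds form: C6-C8 joins the cyclopropyl-bearing carbon to the carbon beside the carbonyl, and C2-C5 joins the alkyne's hydrogen-bearing end to the carbon beside the ring oxygen. C6-C7 and C3-C2 drop to single bonds, C7-C3 rises to a double bond, and the triple bond C8-C5 ends up as a double bond. The product has a six-membered carbon ring, and the ester group of the pyrone stays intact and spans it.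

The step drawn here, read from left to right, is a Diels-Alder reaction of a 2-pyrone with an alkyne.

How high is the pass on the way to that product? And which figure goes in the notebook as the barrier, when one saddle point can carry several? Any figure needs its terms: unless something else is named, an energy here is an electronic energy at ωB97M-V/def2-TZVP on geometries from B3LYP-D3(BJ)/def2-SVP in the gas phase, and a barrier is counted from the separated molecules. For the climb from the two starting molecules, the calculation arrives at a barrier of 21.6 kcal/mol in electronic energy above the separated molecules at ωB97M-V/def2-TZVP//B3LYP-D3(BJ)/def2-SVP in the gas phase.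

What happens to that figure when the structures stay untouched and only the method for the energy changes? On the geometries optimised at B3LYP-D3(BJ)/def2-SVP, the saddle point's and those of the minima on both sides, the barrier in electronic energy above the separated molecules in the gas phase comes to 15.8 kcal/mol at B3LYP-D3(BJ)/def2-SVP, 20.0 kcal/mol at M06-2X/6-311+G(d,p), 21.3 kcal/mol at ωB97X-D/6-311+G(d,p) and 21.6 kcal/mol at ωB97M-V/def2-TZVP. Now take the method that supplied the geometries as the point of reference. In electronic energy in the gas phase, the change from B3LYP-D3(BJ)/def2-SVP to M06-2X/6-311+G(d,p)//B3LYP-D3(BJ)/def2-SVP raises the barrier, counted from the separated molecules, by 4.2 kcal/mol. Likewise, in electronic energy in the gas phase, the change from B3LYP-D3(BJ)/def2-SVP to ωB97X-D/6-311+G(d,p)//B3LYP-D3(BJ)/def2-SVP raises the barrier, counted from the separated molecules, by 5.5 kcal/mol.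

That leaves the far side of the pass, where the pyrone and the alkyne have become one molecule with two new bonds. The step has a reaction energy in electronic energy between the minima at the two ends of the path at B3LYP-D3(BJ)/def2-SVP in the gas phase that comes to -30.9 kcal/mol. It has a reaction energy in electronic energy between the minima at the two ends of the path at ωB97M-V/def2-TZVP//B3LYP-D3(BJ)/def2-SVP in the gas phase that comes to -35.0 kcal/mol.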